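`CC(C)(C=O)[C:7]#[CH:6].C[S:5][OH:8]>>CC(C)(C=O)[C:7](=[CH2:6])[S@@:5](C)=[O:8]`

`CC(C)(c1cccc(Cl)c1)[C:7]#[CH:6].C[S:5][OH:8]>>CC(C)(c1cccc(Cl)c1)[C:7](=[CH2:6])[S@@:5](C)=[O:8]`

As drawn, from left to right, either reaction is a syn addition of a sulfenic acid to an alkyne over five centres, giving the vinyl sulfoxide.

Take the formyl group off the alkyne of the formyl member, put a 3-chlorophenyl ring in its place, and you have the 3-chlorophenyl member: that is the single change between the two structures. Each alkyne is terminal, with C6 as the end carbon, carrying H in both drawings, and C7 as the inner carbon. C7 is bonded to a quaternary carbon that also carries two methyl groups. The fourth bond of that quaternary carbon goes to the changed group: the aldehyde carbon in the formyl member, a ring carbon in the 3-chlorophenyl member, whose chlorine stands meta to that attachment point.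

The partner is the same in both reactions: a sulfenic acid with a methyl group on sulfur S5 and the hydroxyl oxygen O8 bonded to S5, with H8 on O8. Three bonds are in play. C7-S5 forms, C6-H8 forms, and O8-H8 breaks. C6-C7, drawn triple in the alkyne, is drawn double in the product, and S5-O8 goes from single to double.

The changed group therefore sits one atom away from C7, on the quaternary carbon next to it, and it gains and loses no bond itself. Each product has a terminal methylene at C6, and C7 carries the methyl sulfoxide, with O8 still on S5.

The numbers compared are electronic energies in the gas phase; the geometries come from B3LYP-D3(BJ)/def2-SVP for both levels; a gap is called only where it is larger than 1.0 kcal/mol; both members' barriers are counted from the separated molecules.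

The formyl member comes to a barrier of 13.2 kcal/mol at M06-2X/def2-TZVP, the 3-chlorophenyl member to one of 10.2 kcal/mol; the gap is 3.0 kcal/mol, and the lower barrier is the 3-chlorophenyl member's.

The barriers at ωB97M-V/def2-TZVP are 12.8 kcal/mol for the formyl member and 9.5 kcal/mol for the 3-chlorophenyl member: the 3-chlorophenyl member has the lower one, by 3.3 kcal/mol.

Set against M06-2X/def2-TZVP, ωB97M-V/def2-TZVP moves the formyl member's barrier by -0.4 kcal/mol and the 3-chlorophenyl member's by -0.7 kcal/mol: the gap (the 3-chlorophenyl member's barrier less the formyl member's) goes from -3.0 kcal/mol to -3.3 kcal/mol and so moves by 0.3 kcal/mol.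

Across 217 counted pairs of 172 reactions in this class, 0.7 kcal/mol is the median size of a barrier's move and 0.2 kcal/mol that of a gap's; eight of ten gaps move by 0.4 kcal/mol or less; where the gap is called at M06-2X/def2-TZVP, in 104 pairs, the order holds at ωB97M-V/def2-TZVP in 95, turns in none and is too close to call in 9; this pair is among those counted.

For a further pair of this class, the gap at ωB97M-V/def2-TZVP is usually found within 0.4 kcal/mol of the gap at M06-2X/def2-TZVP; the barriers themselves move at least twice as far: 0.7 kcal/mol in the median against 0.2 kcal/mol; how true either level is lies outside these numbers.

Here the gap moves by 0.3 kcal/mol and so lies within the 0.4 kcal/mol that eight of ten keep; the order of the two holds, with the 3-chlorophenyl member the lower at M06-2X/def2-TZVP as at ωB97M-V/def2-TZVP.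

How often such an estimate holds was counted on some computed cases of the class; for further cases it may hold less often.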